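`[CH2:4]1[C@@H:8]([CH2:9][N:7]([CH2:6][C@H:5]1[NH:10]C(=O)C)[C:1](c1cc(ccc1)-c1ccco1)=[O:2])[C:3](Nc1ccc(cc1)Cl)=O`

An acetyl-capped nitrogen, N10, sits on C5. An amide carbon, C3, sits on C8, and its amide nitrogen leads on to a benzene ring with a chlorine opposite that nitrogen. N7, the ring nitrogen, carries C1, a carbonyl carbon bearing O2, and C1 leads to another benzene ring that holds a furan. Those are the neighbours in your question, "What does this ring do?" Here is the whole compound: `[CH2:4]1[C@@H:8]([CH2:9][N:7]([CH2:6][C@H:5]1[NH:10]C(=O)C)[C:1](c1cc(ccc1)-c1ccco1)=[O:2])[C:3](Nc1ccc(cc1)Cl)=O`

The atoms in motion are C5, C6, N7, C9, C8 and C4, which together make up the ring. C6 and C9 are bare methylene carbons on either side of N7, and C4 is the bare methylene carbon between the substituted carbons C5 and C8. Both C5 and C8 are stereocentres, and the drawing fixes their configuration; no bond forms or breaks, and the configuration stays as drawn throughout.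

The source of both geometries and energies is OrbMol v2, a neural network potential.

Keep your eye on the ring, with the amide groups riding along on it.

What happens here is a piperidine ring moving out of its chair.

The drawing leaves several things open. Which chair does the ring start in, and is it the lower of the two? Where does the ring go from there? How deep is the puckering along the way? What do N7 and the N7-C1 link do at the top? How much energy does the trip take?

The chair is the one in which N10 on C5 is equatorial and C3 on C8 is axial. Whether this chair is the lower of the two was not computed. From the chair the ring passes to a twist-boat. The ring's puckering amplitude is 0.58 Å in the chair, 0.60 Å at the top of the barrier and 0.79 Å in the twist-boat.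

The ring nitrogen and its carbonyl group have their own story to tell. At the top of the barrier the total of the bond angles around N7 comes to 359°; it is about 355° in the chair and about 355° in the twist-boat. The tilt about N7-C1, counted from flat, is about 10° at the top of the barrier.

The potential aims to copy ωB97M-V in def2-TZVPD.

Now take the energies along the same path.

The zero is the first minimum, with gas-phase electronic energy.

Leaving the chair, the ring pays a climb of 8.0 kcal/mol to the saddle point.

One starting conformer lies behind the barrier.

The second minimum sits 3.7 kcal/mol above the first, and the twist-boat faces a return barrier of 4.3 kcal/mol.

Other ways out of this chair, and the other chair, were not computed.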